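`CC(=O)[C:9]#[N+:6][O-:5].C[C:2](c1ncco1)=[O:3]`

The ring of atoms in which the bonds change at the saddle point holds five atoms, C9, N6, O5, C2 and O3, of the reaction `CC(=O)[C:9]#[N+:6][O-:5].C[C:2](c1ncco1)=[O:3]>>CC(=O)[C:9]1=[N:6][O:5][C@@:2](C)(c2ncco2)[O:3]1`. The step drawn here, read from left to right, is a 1,3-dipolar cycloaddition of a nitrile oxide to a carbonyl group.

The nitrile oxide `CC(=O)[C:9]#[N+:6][O-:5]` supplies C9, N6 and O5 as a chain: C9 is triple-bonded to N6, N6 carries the formal positive charge, and O5, bonded to N6, carries the formal negative charge. C9 bears one substituent, an acetyl group, attached through its carbonyl carbon. That carbonyl stands outside the reacting atoms and is unchanged in the product as drawn. The second molecule, `C[C:2](=[O:3])c1ncco1`, is a ketone: O3 is double-bonded to C2, and C2 bears a methyl group and an oxazole ring. The oxazole is attached through its carbon between the ring nitrogen and the ring oxygen, and none of its atoms is among the reacting atoms.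

Two bonds form. C9-O3 joins the carbon end of the nitrile oxide to the carbonyl oxygen of the ketone, and O5-C2 joins the oxygen end of the nitrile oxide to the carbonyl carbon. In the same step C9-N6 drops to a double bond and O3-C2 drops to a single bond. The product `CC(=O)[C:9]1=[N:6][O:5][C@@:2](C)(c2ncco2)[O:3]1` has a new ring, closed by these two new bonds, and carries no formal charges as drawn. C2 now bears O3, O5, the methyl group and the oxazole ring, and it is drawn as a stereocentre in one configuration. C9 bears the acetyl group and O3, with its double bond to N6.

In this class two molecules meet at the saddle point; level, geometries and harmonic frequencies: B3LYP-D3(BJ)/def2-SVP, gas phase; both barriers count from the separated molecules. The energy that vibrations keep at absolute zero, the zero-point energy, differs between starting point and saddle point: that difference is added. A correction of +0.7 kcal/mol leads from 7.8 kcal/mol in electronic energy to 8.5 kcal/mol with zero-point energy. 47 reactions of the class are counted: their median correction is +1.0 kcal/mol, and four of five run from +0.7 kcal/mol to +1.7 kcal/mol. What to try on a further reaction of the class: add 1.0 kcal/mol, allow a margin of 0.7 kcal/mol; at least four cases in five stayed inside that. This reaction's own sum, 8.8 kcal/mol, misses the computed 8.5 kcal/mol by 0.3 kcal/mol: inside the margin.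

How often such an estimate holds was counted on some computed cases of the class; for further cases it may hold less often.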